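The bonds to be made and broken carry the atom labels of the reaction as drawn: `C1CC1[CH2:3][OH:5].C[CH:6]=[O:7]>>C1CC1[CH:3]=[O:5].C[CH2:6][OH:7]`.

As drawn, from left to right, this step is an uncatalysed transfer of two hydrogens from an alcohol to a carbonyl group.

Which bonds have to be made, and which broken? H3-C6 forms and H5-O7 forms; H3-C3 breaks and O5-H5 breaks. That makes two new bonds to hydrogen and two lost ones. H3 is bonded to carbon on both sides of the arrow, and H5 is bonded to oxygen on both sides.

Where do these two hydrogens sit on the left? Both belong to the alcohol `[OH:5][CH2:3]C1CC1`, cyclopropylmethanol. Its C3 bears the three-membered carbon ring, O5, H3 and one further hydrogen that has no label. O5 bears C3 and H5. The two hydrogens therefore stand on neighbouring atoms.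

What stands opposite them? The partner is the aldehyde `C[CH:6]=[O:7]`, acetaldehyde. Its C6 bears a methyl group and one hydrogen, and it is joined to O7 by a double bond. O7 bears nothing else. H3 ends on the carbon end of this double bond, and H5 ends on the oxygen end.

What happens to the bonds between the heavier atoms? C3-O5 rises to a double bond, and C6-O7 drops to a single bond. No bond between two carbons forms or breaks, and no bond joins a carbon or oxygen of one molecule to a carbon or oxygen of the other on either side of the arrow. The three-membered ring and the methyl group stand as drawn. All four species are neutral.

What is new on the right? The aldehyde `[O:5]=[CH:3]C1CC1` has a new carbon-oxygen double bond at C3, which now bears the ring, O5 and one hydrogen. The alcohol `C[CH2:6][OH:7]`, ethanol, has a new hydroxyl group at O7, and its C6 now bears two hydrogens beside the methyl group.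

B3LYP-D3(BJ)/def2-SVP for energies, geometries and harmonic frequencies alike, ideal gases at 298.15 K and 1 atm each; in this class two molecules meet at the saddle point, and barriers count from the separated molecules. A Gibbs free energy of activation adds to the electronic barrier the changes in zero-point energy, thermal enthalpy and, times minus the temperature, entropy. This reaction's barrier: 20.2 kcal/mol in electronic energy, 29.6 kcal/mol in free energy; the correction is +9.4 kcal/mol. Two molecules become one unit at the saddle point, so free motion turns into vibration: the entropy term alone comes to +12.9 kcal/mol. 91 reactions of the class are counted: their median correction is +9.7 kcal/mol, and four of five run from +8.9 kcal/mol to +10.4 kcal/mol; here it lies inside that range. A margin of 0.8 kcal/mol around the electronic barrier plus 9.7 kcal/mol took in at least four in five of these reactions: keep it for a further reaction. This reaction's own sum, 29.9 kcal/mol, misses the computed 29.6 kcal/mol by 0.3 kcal/mol: inside the margin. With the geometries unchanged, a better level, ωB97M-V/def2-TZVP, gives this step an electronic barrier of 28.9 kcal/mol.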